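Start with the bonds to be made and broken, read by their atom labels off this drawing: `CCC[C:3]1=[C:4](OC)[CH2:2][O:6][C:8](=O)[CH2:1]1>>CCC[C:3]([C:4](OC)=[CH2:2])=[CH2:1].O=[C:8]=[O:6]`. The step drawn here, read from left to right, is a retro-hetero-Diels-Alder loss of carbon dioxide from a 3,6-dihydro-2-pyranone to a diene. Two bonds break: C1-C8, between a methylene carbon and the carbonyl carbon, and C2-O6, between a second methylene carbon and the ring oxygen. The reactant is a ring of six atoms, C1, C3, C4, C2, O6 and C8, with a carbon-carbon double bond between C3 and C4 and a carbonyl group at C8, whose oxygen lies outside the ring. C3 carries a propyl group and C4 a methoxy group. C3-C4 drops to a single bond. C1-C3 rises to a double bond, and C4-C2 rises to a double bond, which gives the diene with a methylene end at C1 and another at C2. C8 leaves with O6 and the carbonyl oxygen as carbon dioxide, in which O6-C8 rises to a double bond. Every barrier here is an electronic energy at B3LYP-D3(BJ)/def2-SVP; nothing was optimised in a solvent model: the gas-phase geometries are kept, and the energy in such a model is computed on them as they are; each barrier stands above the reactant at its lowest located minimum. For this step a barrier of 36.3 kcal/mol in the gas phase stands beside one of 32.8 kcal/mol in a conductor-like polarizable continuum model of acetonitrile: a change of -3.5 kcal/mol. Looking at all 493 counted steps of this class, the median shift of the barrier is -2.4 kcal/mol; eight of ten lie between -4.2 kcal/mol and -0.8 kcal/mol; this step belongs to those counted and lies within that span. Where a further step of this class comes in, take 2.4 kcal/mol off the value in the gas phase, and the result estimates that step's barrier in the conductor-like model of acetonitrile; that estimate has a margin of 1.8 kcal/mol, the span's greatest distance from the median; no error of a continuum model is in that margin, only the spread of the shift; with 1.8 kcal/mol of margin on 2.4 kcal/mol, eight cases of ten share the sign of the shift, while its size runs from -4.2 kcal/mol to -0.8 kcal/mol. For the step at hand, 36.3 kcal/mol less 2.4 kcal/mol gives 33.9 kcal/mol; the barrier computed in the conductor-like model of acetonitrile is 32.8 kcal/mol, so that 1.1 kcal/mol lies between the two, inside the margin; the barrier in the gas phase, left as it is, lies 3.5 kcal/mol from the value computed in the conductor-like model of acetonitrile.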